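The reactant `[H]/N=[C:6](/[C:1](N)=[CH:7]\C)[CH3:4]` carries two functional groups side by side. C6 is the carbon of an imine: it is doubly bonded to a nitrogen that bears one hydrogen, and it holds the methyl carbon C4 and the neighbouring carbon C1. C1 bears an amino group and is doubly bonded to C7, which carries one hydrogen and a methyl group of its own. In the product `C[CH:7]([C:1](N)=[C:6]=N)[CH3:4]` the methyl carbon C4 stands on C7. Two bonds tell the story as drawn: C4-C7 forms and C4-C6 breaks. Around them the double bonds are redrawn. C1-C7 drops to a single bond, and C1-C6 rises to a double bond, so C6 in the product is doubly bonded both to C1 and to nitrogen, while C7 is a saturated carbon with two methyl groups and one hydrogen. C1 lies between the two carbons that exchange the methyl group, so the reacting atoms C4, C6, C1 and C7 form a ring of four atoms at the transition state.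

What would one expect of such a shift from the structures alone? The forecaster pictured the methyl carbon bridging both carbons at once in the transition state. It reasoned that a methyl group has no lone pair and no low-lying orbital to bind such a bridge, so both partial bonds should be long and alike. The forecaster thought that the new bond would consolidate only as the cumulated unit takes shape, so the breaking bond should have given up a greater share of its bond order than the forming bond has taken up. The forecaster argued that the nitrogen groups could stabilise positive charge on the carbon frame, and it reasoned that this would take something off the cost. Even so, the barrier was expected to lie beyond the reach of ordinary thermal chemistry.

The geometry comes before the energies. At the saddle point the calculation gives 2.25 Å for C4-C7 and 2.15 Å for C4-C6 at the transition state. On the forming bond: the forecast of 2.20 Å for C4-C7 is 0.05 Å shorter than the calculated value and counts as a hit. On the breaking bond: the forecast of 2.10 Å for C4-C6 is 0.05 Å shorter than the calculated value and counts as a hit. How far has each bond changed in this one picture? For that question, bond orders are Wiberg bond orders in the IAO basis and charges are IAO charges, at B3LYP-D3(BJ)/def2-SVP on the data set's geometries. The calculation gives C4-C7 with a bond order of 0.42 at the transition state and C4-C6 with a bond order of 0.44. As shares of the whole change: C4-C7 has made 42% of its change in bond order, and C4-C6 has made 57% of its change in bond order. On the comparison of the two: the blind forecast that C4-C6 would be further along than C4-C7 at the transition state has the numbers leaning in its favour: they put C4-C6 ahead, though not by enough on every measure for a firm call. The two bonds of the carbon frame appear as C1-C6 with a bond order of 1.36 at the transition state and C1-C7 with a bond order of 1.28. How is the charge spread over the bridge? The calculation finds C4 with a charge of -0.48 e, C6 with a charge of 0.10 e and C7 with a charge of -0.08 e. On the place of the saddle point between the two sides: the two forming and breaking bonds have made 49% of their change in bond order on average, and the transition state is central.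

Now the energies, for which the level is B3LYP-D3/TZVP in the gas phase and the energies are given in electronic energy, unless something else is named; a barrier is counted from the reactant as the data set optimised it on its own. The RGD1 data set reports no path followed from this saddle point at a DFT level; it assigned the saddle point to this reaction with a trained classifier; the energies, at B3LYP-D3/TZVP, are the set's own, and the bond orders and charges are ours, at B3LYP-D3(BJ)/def2-SVP on the set's geometries. For the shift of the methyl group the calculation gives a barrier of 89.8 kcal/mol in electronic energy at B3LYP-D3/TZVP in the gas phase (above the reactant as the data set optimised it on its own). On this height: the blind forecast of 58.0 kcal/mol for the barrier in electronic energy at B3LYP-D3/TZVP in the gas phase (above the reactant as the data set optimised it on its own) lies 31.8 kcal/mol under the calculated value. Between the two sides the calculation gives a reaction energy of 14.6 kcal/mol in electronic energy at B3LYP-D3/TZVP in the gas phase (between the molecules of the two sides, each as the data set optimised it on its own). The back reaction, which returns the methyl group to the imine carbon, has a reverse barrier of 75.3 kcal/mol in electronic energy at B3LYP-D3/TZVP in the gas phase (above the product as the data set optimised it on its own).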